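The ring of atoms to keep in view: at the saddle point of `C[N-:8][N+:2]#[C:1]C(F)(F)F.C1CC[C:4](=[O:9])C1>>C[N:8]1[N:2]=[C:1](C(F)(F)F)[O:9][C:4]12CCCC2`, the reacting atoms C1, N2, N8, C4 and O9 form a ring of five.

As drawn, from left to right, this step is a 1,3-dipolar cycloaddition of a nitrile imine to a carbonyl group.

The first molecule, `C[N-:8][N+:2]#[C:1]C(F)(F)F`, is an open chain with three reacting atoms. N8 carries a methyl group and the formal negative charge. N2 carries the formal positive charge and is joined to N8 by a single bond and to C1 by a triple bond. C1 carries the trifluoromethyl group, and no bond inside that group changes.

The second molecule, `[O:9]=[C:4]1CCCC1`, is cyclopentanone: a five-membered carbon ring with four methylene groups, in which C4 is the ring carbon holding O9 by a double bond.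

Two bonds form, each joining one end of the open chain to one atom of the carbonyl group: C1-O9 forms at the carbon end of the chain, and N8-C4 forms at its nitrogen end. C1-N2 drops to a double bond, and O9-C4 drops to a single bond. N8-N2 is drawn as a single bond on both sides of the arrow.

The product `C[N:8]1[N:2]=[C:1](C(F)(F)F)[O:9][C:4]12CCCC2` holds a new five-membered ring of C1, N2, N8, C4 and O9, and C4 is a spiro centre shared with the carbon ring of the ketone. C4 now bears O9, N8 and two methylene carbons; C1 bears O9, the trifluoromethyl group and the double bond to N2; N8 bears the methyl group, N2 and C4, and no formal charge remains.

Both barriers count from the separated molecules, at B3LYP-D3(BJ)/def2-SVP, with geometries and harmonic frequencies of that level, as ideal gases at 298.15 K and 1 atm each; in this class two molecules meet at the saddle point. The Gibbs free energy of activation is the electronic barrier plus the changes in zero-point energy and thermal enthalpy, plus the entropy term, which is minus the temperature times the change in entropy. 5.2 kcal/mol in electronic energy, 20.0 kcal/mol in free energy: a correction of +14.8 kcal/mol. The entropy term alone comes to +14.4 kcal/mol: at the saddle point two molecules move as one unit, and free motion has turned into vibration. 39 reactions counted for the class: a median correction of +13.7 kcal/mol, four in five between +12.8 kcal/mol and +14.8 kcal/mol; here it lies at the upper end of that range. Adding 13.7 kcal/mol to the electronic barrier of each of these reactions gave the one in free energy to within 1.1 kcal/mol in at least four cases in five: the margin to keep. Here: 5.2 kcal/mol plus 13.7 kcal/mol makes 18.9 kcal/mol, against 20.0 kcal/mol computed: 1.1 kcal/mol apart, inside the margin.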